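How high is the barrier of this step, and which of the numbers people quote is really the barrier?

Start with the drawing: `Br[C:6]#[N+:3][O-:7].C[C:2](C(F)F)=[O:1]>>C[C@:2]1(C(F)F)[O:7][N:3]=[C:6](Br)[O:1]1`. Bromine sits on C6, which is triple-bonded to N3. N3 carries the formal positive charge and is bonded to O7, which carries the formal negative charge. In the other molecule, C2 is the carbonyl carbon; it bears a methyl group and a difluoromethyl group, and O1 is its oxygen. Two bonds form, C6-O1 and O7-C2, and they close a five-membered ring of C2, O7, N3, C6 and O1. O1-C2 drops to a single bond, and C6-N3 drops to a double bond.

As drawn, from left to right, this step is a 1,3-dipolar cycloaddition of a nitrile oxide to a carbonyl group.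

So the questions are these. How high does the saddle point stand above the two molecules? How far does that height move when we change the kind of energy, the level of theory and the medium?

We need a setting to begin with. The setting, unless another is named: electronic energy, ωB97M-V/def2-TZVP//B3LYP-D3(BJ)/def2-SVP, the gas phase, with a barrier measured from the separated molecules. The calculation finds a barrier of 9.8 kcal/mol in electronic energy above the separated molecules at ωB97M-V/def2-TZVP//B3LYP-D3(BJ)/def2-SVP in the gas phase.

Now walk through the kinds of energy. Zero-point energy is the vibrational energy that a molecule keeps even in its lowest state. Counting it gives a barrier of 10.5 kcal/mol in electronic energy with zero-point energy above the separated molecules at ωB97M-V/def2-TZVP//B3LYP-D3(BJ)/def2-SVP in the gas phase. Enthalpy comes next, with a barrier of 9.6 kcal/mol in enthalpy above the separated molecules at ωB97M-V/def2-TZVP//B3LYP-D3(BJ)/def2-SVP in the gas phase. Free energy brings a barrier of 23.0 kcal/mol in free energy (harmonic, 1 atm) above the separated molecules at ωB97M-V/def2-TZVP//B3LYP-D3(BJ)/def2-SVP in the gas phase. Treating the low modes differently gives a barrier of 22.8 kcal/mol in free energy (low modes after Grimme, 1 atm) above the separated molecules at ωB97M-V/def2-TZVP//B3LYP-D3(BJ)/def2-SVP in the gas phase. The standard state comes in with a barrier of 21.1 kcal/mol in free energy (harmonic, 1 M) above the separated molecules at ωB97M-V/def2-TZVP//B3LYP-D3(BJ)/def2-SVP in the gas phase and a barrier of 20.9 kcal/mol in free energy (low modes after Grimme, 1 M) above the separated molecules at ωB97M-V/def2-TZVP//B3LYP-D3(BJ)/def2-SVP in the gas phase.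

Next, keep the structures and change the method. With the saddle point and the minima on both sides kept as optimised at B3LYP-D3(BJ)/def2-SVP, the barrier in electronic energy above the separated molecules in the gas phase comes to 7.7 kcal/mol at B3LYP-D3(BJ)/def2-SVP, 10.5 kcal/mol at B3LYP/6-31G(d), 10.0 kcal/mol at B3LYP-D3(BJ)/def2-TZVP, 8.3 kcal/mol at PBE0-D3(BJ)/def2-SVP and 9.8 kcal/mol at ωB97M-V/def2-TZVP. Now take these one at a time, as shifts. With B3LYP-D3(BJ)/def2-SVP as the reference, B3LYP/6-31G(d)//B3LYP-D3(BJ)/def2-SVP gives a barrier, counted from the separated molecules, that is 2.8 kcal/mol higher, in electronic energy in the gas phase. Likewise, with B3LYP-D3(BJ)/def2-SVP as the reference, B3LYP-D3(BJ)/def2-TZVP//B3LYP-D3(BJ)/def2-SVP gives a barrier, counted from the separated molecules, that is 2.3 kcal/mol higher, in electronic energy in the gas phase. And with B3LYP-D3(BJ)/def2-SVP as the reference, PBE0-D3(BJ)/def2-SVP//B3LYP-D3(BJ)/def2-SVP moves the barrier, counted from the separated molecules, by no more than 0.6 kcal/mol, in electronic energy in the gas phase: the two values count as about the same.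

Last comes the surrounding medium, with two continuum models for each of two solvents. Going from the gas phase to a conductor-like polarizable continuum model of acetonitrile at B3LYP-D3(BJ)/def2-SVP, in electronic energy, raises the barrier, counted from the separated molecules, by 2.1 kcal/mol. Similarly, going from the gas phase to the SMD (solvation model based on density) continuum model of acetonitrile at B3LYP-D3(BJ)/def2-SVP, in electronic energy, raises the barrier, counted from the separated molecules, by 1.6 kcal/mol. Next, going from the gas phase to a conductor-like polarizable continuum model of toluene at B3LYP-D3(BJ)/def2-SVP, in electronic energy, raises the barrier, counted from the separated molecules, by 1.1 kcal/mol. Finally, going from the gas phase to the SMD (solvation model based on density) continuum model of toluene at B3LYP-D3(BJ)/def2-SVP, in electronic energy, raises the barrier, counted from the separated molecules, by 1.4 kcal/mol.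

Where does the step lead? The step has a reaction energy that comes to -31.1 kcal/mol in electronic energy between the minima at the two ends of the path at B3LYP-D3(BJ)/def2-SVP in the gas phase. It also has a reaction energy that comes to -40.4 kcal/mol in electronic energy between the minima at the two ends of the path at ωB97M-V/def2-TZVP//B3LYP-D3(BJ)/def2-SVP in the gas phase.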